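In `C[O:9][C@H:5]1C[O:3][C@H:7]1C>>C[O:9][C@H:7](C)[C@H:5]1C[O:3]1`, the bonds to be made are O9-C7 and C5-O3, and the bonds to be broken are O3-C7 and O9-C5. Two carbon-oxygen bonds form and two carbon-oxygen bonds break: this pattern the step shares with the other members of its class, steps that start from one molecule, all from two public data sets, all recomputed at one level. For the class it counts which bonds change and which of them share an atom, nothing else in the molecule; no member has more than 9 non-hydrogen atoms. The reactant `C[O:9][C@H:5]1C[O:3][C@H:7]1C` is an oxetane, a four-membered ring of C5, C7, the ring oxygen O3 and one methylene carbon. C5 and C7 are neighbours in this ring; O3 is joined to C7 and to the methylene carbon, and the methylene carbon is joined to C5. C5 carries one hydrogen and the methoxy group, whose oxygen is O9. C7 carries one hydrogen and a methyl group. The molecule has no formal charge, and C5 and C7 are both drawn as stereocentres. In this step each oxygen exchanges one carbon partner for the other: O3 gives up C7 and takes C5, while O9 gives up C5 and takes C7. At the saddle point the reacting atoms O9, C7, O3 and C5 form a ring of four atoms. The product `C[O:9][C@H:7](C)[C@H:5]1C[O:3]1` is an oxirane: the new C5-O3 bond closes a three-membered ring of C5, O3 and the methylene carbon, and the new O9-C7 bond gives C7, now a substituent on C5 outside the ring, the methoxy group beside its methyl group and hydrogen. One level throughout, B3LYP-D3(BJ)/def2-SVP, geometries and harmonic frequencies included; 298.15 K, an ideal gas at 1 atm; in this class one molecule passes through the saddle point; each barrier is taken from the minimum at the reactant end of the path. Three terms lead from the electronic barrier to the free energy of activation: zero-point energy, thermal enthalpy, and minus the temperature times the entropy, each as a change. A correction of -3.8 kcal/mol leads from this step's barrier of 78.5 kcal/mol in electronic energy to 74.7 kcal/mol in free energy. One molecule keeps its translation and nearly all its rotation: the entropy term alone comes to -0.8 kcal/mol. Over 127 counted steps of the class: a median correction of -3.5 kcal/mol, -4.9 kcal/mol to -2.6 kcal/mol for four in five; this step's correction lies inside that range. On a further step of the class take 3.5 kcal/mol off the electronic barrier and keep a margin of 1.4 kcal/mol: that held in at least four of five counted steps. What the median correction gives here, 75.0 kcal/mol, misses the computed 74.7 kcal/mol by 0.3 kcal/mol: inside the margin.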